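`O=[S@@:4]1[CH2:3][CH:2]=[CH:5][C@@H:8](c2ccncc2)[O:7]1`

The bonds at issue are C3-S4 and C8-O7, in the step `O=[S@@:4]1[CH2:3][CH:2]=[CH:5][C@@H:8](c2ccncc2)[O:7]1>>O=[S:4]=[O:7].c1cc(/[CH:8]=[CH:5]\[CH:2]=[CH2:3])ccn1`. As drawn, from left to right, this step is a retro-hetero-Diels-Alder loss of sulfur dioxide from a sultine to a diene. The reactant is a six-membered ring of S4, C3, C2, C5, C8 and O7, with a carbon-carbon double bond between C2 and C5 and a second oxygen on S4 outside the ring. C3 is a methylene carbon bound to S4 and C2. C8 is bound to O7 and C5, and it carries one hydrogen and a pyridine ring, attached through the ring carbon para to the nitrogen. S4 and C8 are both drawn as stereocentres. The product side holds two molecules: sulfur dioxide, made up of S4, O7 and the oxygen from outside the ring, and a diene with the chain C3, C2, C5, C8 and the pyridine ring at its C8 end. C3-S4 breaks and C8-O7 breaks, and no bond joins two atoms that were unbonded in the reactant. C3-C2 rises to a double bond, C5-C8 rises to a double bond, and C2-C5 drops to a single bond. O7-S4 rises to a double bond. In the diene, the pyridine ring and C2 are drawn cis across C5-C8. As drawn, the products hold no stereocentre at S4 or C8. All energies are electronic energies in the gas phase; each reaction energy is taken between the separate, relaxed molecules of the two sides; the geometries come from B3LYP-D3(BJ)/def2-SVP and stay the same at both levels. This step's reaction energy is 9.6 kcal/mol at M06-2X/def2-TZVP and 8.2 kcal/mol at ωB97M-V/def2-TZVP: the reaction energy shifts by -1.4 kcal/mol. Among the 326 steps counted for this class, the same change of level shifts the reaction energy by -2.0 kcal/mol in the median, by -2.5 kcal/mol to -1.1 kcal/mol in eight of ten; this step is among those counted and lies inside that span. For a further step in this class, the estimate of the reaction energy at ωB97M-V/def2-TZVP is the value at M06-2X/def2-TZVP less 2.0 kcal/mol, usually to within 0.9 kcal/mol (how far that span reaches from its median); such a margin covers the move from one level to the other and says nothing of the error left at the second. Worked on this step, 9.6 kcal/mol less 2.0 kcal/mol makes 7.6 kcal/mol, where ωB97M-V/def2-TZVP gives 8.2 kcal/mol, a gap of 0.6 kcal/mol, inside the margin.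

How often such an estimate holds was counted on some computed cases of the class; for further cases it may hold less often.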